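`FC(F)(F)[C:1]([O:8][C@H:5](C1OCCO1)[CH:4]=[CH2:6])=[NH:7]`

Which bonds have to be made and broken here? N7-C6 has to be made and O8-C5 has to be broken, and you can see both in the reaction as drawn: `FC(F)(F)[C:1]([O:8][C@H:5](C1OCCO1)[CH:4]=[CH2:6])=[NH:7]>>FC(F)(F)[C:1](=[O:8])[NH:7][CH2:6]/[CH:4]=[CH:5]/C1OCCO1`. As drawn, from left to right, this step is a [3,3]-sigmatropic rearrangement of an allylic imidate to an amide (the Overman type).

What are you looking at on the left? One molecule, an imidate. C1 carries the trifluoromethyl group, a double bond to N7 and a single bond to O8, and N7 bears one hydrogen. O8 is bonded to C5, a stereocentre, which holds one hydrogen, C4 and a five-membered ring of two oxygens and three carbons, joined to C5 through the carbon between those two oxygens. C4 bears one hydrogen and C6 bears two, and C4-C6 is drawn as a double bond. Count along the chain from N7 through C1, O8, C5 and C4 to C6 and you have six atoms, with N7 and C6 at its two ends.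

What is new on the right? N7-C6 forms, and N7 now bears C1, C6 and one hydrogen. O8-C5 breaks, C1-O8 rises to a double bond and N7-C1 drops to a single bond, which makes C1 the carbonyl carbon of the amide. C4-C6 drops to a single bond and C5-C4 rises to a double bond, drawn trans, with C6 on C4 and the ring on C5, and C5 is now a doubly bonded carbon with one hydrogen.

One level throughout, B3LYP-D3(BJ)/def2-SVP, gas phase, geometries and harmonic frequencies included; in this class one molecule passes through the saddle point; each barrier is taken from the reactant at its lowest located minimum. A barrier with zero-point energy is the electronic barrier plus the change in the energy that vibrations retain at absolute zero. With zero-point energy the barrier of this step reads 28.0 kcal/mol, in electronic energy 29.1 kcal/mol: they differ by the correction, -1.1 kcal/mol. 226 steps counted for the class: a median correction of -1.2 kcal/mol, four in five between -1.7 kcal/mol and -0.9 kcal/mol; this step's correction lies inside that range. A margin of 0.5 kcal/mol around the electronic barrier less 1.2 kcal/mol took in at least four in five of these steps: keep it for a further step. Here: 27.9 kcal/mol with the median correction, 28.0 kcal/mol by the calculation: 0.1 kcal/mol apart, inside the margin.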